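Start with what hangs on the reacting atoms: an ester group and a methyl group at the two ends of the left-hand molecule, then a hydrogen and a side chain at the two alkyne carbons of the right-hand one: `COC(=O)[C:9]#[N+:5][N-:7]C.C1COC(C[C:4]#[CH:2])O1>>COC(=O)[c:9]1[n:5][n:7](C)[cH:2][c:4]1CC1OCCO1`.

As drawn, from left to right, this step is a 1,3-dipolar cycloaddition of a nitrile imine to an alkyne.

The nitrile imine, `C[N-:7][N+:5]#[C:9]C(=O)OC`, has its reacting chain running C9, N5, N7. C9 carries the methyl ester and is triple-bonded to N5, which bears a formal plus charge. N7 bears a formal minus charge and the methyl group. The alkyne, `[CH:2]#[C:4]CC1OCCO1`, is terminal: C2 carries the hydrogen, and C4 carries a methylene group. That methylene leads to an acetal carbon, which sits between the two oxygens of a ring of five atoms, two oxygens and three carbons.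

The product side is one neutral molecule, the pyrazole `COC(=O)[c:9]1[n:5][n:7](C)[cH:2][c:4]1CC1OCCO1`. Two bonds form: C9-C4 joins the ester-bearing carbon to the alkyne carbon with the side chain, and N7-C2 joins the methyl-bearing nitrogen to the alkyne carbon with the hydrogen. A new ring of five atoms closes through C9, N5, N7, C2 and C4. C9-N5 is drawn as a triple bond in the nitrile imine and as a double bond in the pyrazole, and C4-C2 is drawn the same way in the alkyne and in the pyrazole. The formal charges on N5 and N7 are gone from the drawing. On the new ring, the ester and the side chain stand on neighbouring carbons, and the methyl-bearing nitrogen is bonded to the ring carbon that has the hydrogen.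

A reaction energy is the difference between the separate, relaxed molecules of the two sides; the geometries come from B3LYP-D3(BJ)/def2-SVP and stay the same at both levels; all energies are electronic energies in the gas phase.

For this step the calculation gives a reaction energy of -116.5 kcal/mol at B3LYP-D3(BJ)/def2-SVP and of -105.5 kcal/mol at B3LYP-D3(BJ)/def2-TZVP; that is a shift of +11.0 kcal/mol.

Among the 384 steps counted for this class, the shift has a median of +8.7 kcal/mol, eight of ten from +7.9 kcal/mol to +10.2 kcal/mol; this step, one of those counted, lies over that span.

With a further step of this class in hand, the estimate of the reaction energy at B3LYP-D3(BJ)/def2-TZVP is the value at B3LYP-D3(BJ)/def2-SVP plus 8.7 kcal/mol, usually to within 1.5 kcal/mol, as far as that span reaches from the median; what the margin covers is the shift's spread among the counted steps, not the error of either level.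

Worked on this step, -116.5 kcal/mol plus 8.7 kcal/mol makes -107.8 kcal/mol, where B3LYP-D3(BJ)/def2-TZVP gives -105.5 kcal/mol; the two values lie 2.3 kcal/mol apart, outside the margin.

How often such an estimate holds was counted on some computed cases of the class; for further cases it may hold less often.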